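`C[Si](C)(C)/[CH:9]=[CH:6]/[CH2:4][B:3](Cl)Cl>>C[Si](C)(C)[C@H:9]([CH:6]=[CH2:4])[B:3](Cl)Cl`

`Cl[B:3](Cl)[CH2:4]/[CH:6]=[CH:9]/C1CCC1>>Cl[B:3](Cl)[C@@H:9](C1CCC1)[CH:6]=[CH2:4]`

The two reactions drawn here belong to one class: read from left to right, each is a 1,3-borotropic shift of an allylboron compound.

Same in both: the boron B3 carries two chlorine atoms and sits on the methylene carbon C4, C4 is joined to C6, and C6 is double-bonded to C9. Note the bond changes once, since they are shared. B3-C9 forms and B3-C4 breaks. C4-C6 rises to a double bond, and C6-C9 drops to a single bond. Both chlorines stay on boron throughout.

The one group that differs sits directly on C9, the carbon where B3-C9 forms. In the trimethylsilyl member, that group is joined to C9 through silicon, and the silicon carries three methyl groups. In the cyclobutyl member, it is joined to C9 through a ring carbon. The cyclobutyl ring has four carbon atoms. Neither group has a bond that forms or breaks here; each stays on C9 from reactant to product.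

Products: in each one, C9 holds a hydrogen, B3, C6 and the varied group, and is a stereocentre as drawn. C4 and C6 now make up a vinyl group, with C4 as its methylene end. The trimethylsilyl member's product has silicon and boron on the one carbon C9.

The two barriers have the same kind of zero: the reactant at its lowest located minimum; the geometries come from B3LYP-D3(BJ)/def2-SVP for both levels; all barriers here are electronic energies in the gas phase; which barrier is the lower is said only for gaps over 1.0 kcal/mol.

The barriers at B3LYP/def2-SVP are 24.7 kcal/mol for the trimethylsilyl member and 26.2 kcal/mol for the cyclobutyl member; between the two lies a gap of 1.5 kcal/mol, the trimethylsilyl member being the lower.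

The trimethylsilyl member comes to a barrier of 21.2 kcal/mol at B3LYP-D3(BJ)/def2-SVP, the cyclobutyl member to one of 23.8 kcal/mol: the two lie 2.6 kcal/mol apart, and the trimethylsilyl member has the lower barrier.

The barriers move by -3.5 kcal/mol for the trimethylsilyl member and by -2.4 kcal/mol for the cyclobutyl member between B3LYP/def2-SVP and B3LYP-D3(BJ)/def2-SVP: the gap (the cyclobutyl member's barrier less the trimethylsilyl member's) goes from +1.5 kcal/mol to +2.6 kcal/mol and so moves by 1.1 kcal/mol.

Over 90 counted pairs, made of 91 reactions of this class, by size, the median move is 2.5 kcal/mol for a barrier and 0.8 kcal/mol for a gap, and eight gaps of ten move by 1.1 kcal/mol or less; the order that is called at B3LYP/def2-SVP, in 57 pairs, stands at B3LYP-D3(BJ)/def2-SVP in 52, is turned round in none and is too close to call in 5; this pair is among those counted.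

With a further pair of the class in view, the estimate of the gap at B3LYP-D3(BJ)/def2-SVP is the gap at B3LYP/def2-SVP, to within 1.1 kcal/mol in eight cases of ten; against a gap's 0.8 kcal/mol, a barrier's own median move is 2.5 kcal/mol: twice as much or more; the 1.1 kcal/mol comes from the spread of the gaps' moves and says nothing of the error of either level.

With 1.1 kcal/mol, the move of this pair's gap lies within the allowance of 1.1 kcal/mol; the trimethylsilyl member has the lower barrier at B3LYP/def2-SVP and at B3LYP-D3(BJ)/def2-SVP alike: the order holds.

How often such an estimate holds was counted on some computed cases of the class; for further cases it may hold less often.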